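Student: In the step `[NH:8]=[CH2:9].C=[CH:4][C:2](=O)[NH2:5]>>O=[C:2]=[NH:5].C=[CH:4][CH2:9][NH2:8]`, which bonds change, and how far has each come at the saddle point?

Tutor: Look at the ring in which everything happens. The reacting atoms H5, N5, C2, C4, C9 and N8 form a ring of six atoms at the transition state. The amide `C=[CH:4][C:2]([NH2:5])=O` brings four of them: H5 sits on N5, N5 on the carbonyl carbon C2, and C2 on the vinyl carbon C4. The imine `[CH2:9]=[NH:8]` brings the double-bonded pair N8 and C9. Two bonds form, C4-C9 and H5-N8. Two bonds break, C2-C4 and N5-H5. Inside the ring, C2-N5 rises to a double bond and C9-N8 drops to a single bond. The products are `N=C=O` and `C=CCN`. What the drawing leaves open is how the hydrogen shift and the carbon shift compare at the saddle point, and how high the barrier is.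

The RGD1 data set gives the saddle point and the energies: electronic energies at B3LYP-D3/TZVP in the gas phase, each side as the set optimised it, each molecule on its own. Ours, on the set's geometries, are the bond orders (Wiberg, IAO basis) and the IAO charges, at B3LYP-D3(BJ)/def2-SVP. The set assigned the saddle point to this reaction with a trained classifier, and it reports no path followed from it at a DFT level.

How long are the four bonds there? The optimised structure has lengths of 1.95 Å for C4-C9 and 1.04 Å for H5-N8 and 1.65 Å for C2-C4 and 1.85 Å for N5-H5 at the transition state. How far has each pair come? For the hydrogen, N5-H5 stands at 86% of its change in bond order, and H5-N8 stands at 83% of its change in bond order. For the carbon skeleton, C4-C9 stands at 48% of its change in bond order, and C2-C4 stands at 26% of its change in bond order. Setting the two breaking bonds side by side, at the transition state, N5-H5 is further along than C2-C4. Within the carbon shift itself, C4-C9 is further along than C2-C4 at the transition state. How evenly do the four bonds share the change? The bond orders yield a synchronicity of 0.74 at the transition state. Which side does the saddle point look like? In the calculation, this is a late transition state.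

Now the energies. What does the climb cost? The computed result is a barrier above the separate reactants that comes to 46.3 kcal/mol. How do the two sides compare? Between them stands a -5.0 kcal/mol reaction energy. For the way back, the data set has a reverse barrier of 51.3 kcal/mol above the separate products.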